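Look at what has to break in `FC(F)(F)[C:4]1=[C:3](c2cccnc2)[CH2:6][C:2](=[O:9])[CH2:5]1>>[O+:9]#[C-:2].FC(F)(F)[C:4]([C:3](c1cccnc1)=[CH2:6])=[CH2:5]`: C6-C2 and C5-C2 are the two bonds that go, and no new bond forms between atoms that were apart. What does that do to C2? It is cut from both of its ring neighbours and keeps O9 as its one partner, so C2 and O9 leave as carbon monoxide, `[C-:2]#[O+:9]`. In that small molecule C2-O9 rises to a triple bond, up from the double bond of the ketone.

What remains of the ring? The reactant has a five-membered ring of C2, C5, C4, C3 and C6. Take C2 out and a chain of four carbons is left: C5, C4, C3, C6, in that order. Now count the bonds along that chain. In the reactant its one double bond is C3-C4, in the middle. In the product C3-C4 drops to a single bond, and C6-C3 and C4-C5 each rise to a double bond. The result is the diene `[CH2:6]=[C:3]([C:4](=[CH2:5])C(F)(F)F)c1cccnc1`, with methylene ends at C5 and C6, each of which keeps both its hydrogens.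

Does any substituent move? No: the trifluoromethyl group stays on C4 and the pyridyl group stays on C3. Are the two breaking bonds alike? As drawn, they are different: C5 stands next to the carbon with the trifluoromethyl group, C6 next to the carbon with the pyridyl group, so C5-C2 and C6-C2 have different neighbours. You have six bonds to follow, then: two break and four change their order. How high is the barrier to all this?

Energies are electronic, at B3LYP-D3(BJ)/def2-SVP; the barrier is counted from the minimum at the reactant end of the path; each number in a solvent rests on single points at the gas-phase geometries and is set against the gas phase; 0.5 kcal/mol or less counts as about the same. The calculation gives this step a barrier of 55.2 kcal/mol in the gas phase. With the conductor-like model, acetonitrile raises the barrier by 1.9 kcal/mol; toluene raises it by 1.1 kcal/mol. With SMD, acetonitrile raises the barrier by 4.1 kcal/mol; toluene raises it by 3.4 kcal/mol. For toluene SMD leaves the barrier 2.3 kcal/mol above the conductor-like model's, the larger of the two gaps between the models. Charges are IAO charges. The labelled atoms are O9, the carbonyl carbon C2, the methylene carbons C5 and C6, and the alkene carbons C3 and C4, and the bonds that change at them are C6-C2, C5-C2, C6-C3, C4-C5, C2-O9 and C3-C4. At the transition state the labelled atoms bear 0.43 e less charge, signs aside, than at the reactant end of the path. In every 100 steps computed alike whose labelled atoms bear over 0.10 e less charge, signs aside, at the transition state, acetonitrile in the conductor-like model lowers the barrier in 31, raises it in 34 and leaves it about the same in 35: this step belongs to the 34 with the higher barrier; in SMD acetonitrile raises this step's barrier.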